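`CCC[C@@H:8]([CH3:1])[Se@@:7](C)=[O:9]>>CCC[CH:8]=[CH2:1].C[Se:7][OH:9]`

`C[Se@:7]([C@@H:8](C#N)[CH3:1])=[O:9]>>N#C[CH:8]=[CH2:1].C[Se:7][OH:9]`

One class holds both reactions shown: taken from left to right as drawn, either one is a selenoxide syn elimination.

The single change between the two structures is the group on C8: the 2-pentyl member carries a propyl chain there, the 1-cyanoethyl member a cyano group. The left-hand side of each reaction is one molecule, a selenoxide in which Se7 bears O9, a methyl group and C8, and C8 also bears the methyl carbon C1 with its hydrogen H1. The right-hand side holds two molecules: an alkene whose doubly bonded carbons are C1 and C8, and a selenium compound in which Se7 bears the methyl group and O9, with the former H1 on O9. In both reactions the H1-O9 bond forms, the H1-C1 and C8-Se7 bonds break, Se7-O9 drops to a single bond, and C1-C8 rises to a double bond. On the left-hand side the changed group shares C8 with Se7 and C1; on the right-hand side it stands on the alkene carbon C8, in both cases directly on an atom whose bonds change.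

The four numbers rest on the structures optimised in the gas phase; the level B3LYP-D3(BJ)/def2-SVP and electronic energy are common to the four reaction energies; lower means further towards the negative; at 1.0 kcal/mol or less apart, two reaction energies are too close to call; either member's reaction energy is a difference between the separate, relaxed molecules of the two sides: right-hand side less left-hand side.

In the gas phase, 4.1 kcal/mol is computed as the reaction energy of the 2-pentyl member, 2.5 kcal/mol as that of the 1-cyanoethyl member; the difference comes to 1.6 kcal/mol, and the lower value belongs to the 1-cyanoethyl member.

Taken in a conductor-like polarizable continuum model of acetonitrile, the reaction energy is 6.4 kcal/mol in the 2-pentyl member's case and 2.8 kcal/mol in the 1-cyanoethyl member's: a difference of 3.6 kcal/mol, and the 1-cyanoethyl member lies lower.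

On paper, the 1-cyanoethyl member's reaction forwards and the 2-pentyl member's backwards add up to an exchange, whose energy is the 1-cyanoethyl member's reaction energy less the 2-pentyl member's.

The step from the gas phase to the conductor-like model of acetonitrile changes the reaction energy of the 2-pentyl member by +2.3 kcal/mol and that of the 1-cyanoethyl member by +0.3 kcal/mol; the difference reads -1.6 kcal/mol in the gas phase and -3.6 kcal/mol in the conductor-like model of acetonitrile and so changes by 2.0 kcal/mol.

For 67 counted pairs from 71 reactions of the class, this change of medium shifts a reaction energy by 1.1 kcal/mol and the difference within a pair by 1.1 kcal/mol, median sizes; in eight pairs out of ten the difference changes by at most 1.7 kcal/mol; a lower member is named in the gas phase in 49 pairs; in the conductor-like model of acetonitrile that member stays lower in 40, gives way in none, and the call is too close in 9; this pair is one of the pairs counted for the class.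

Looking ahead to the next pair of this class, take the difference as it stands in the gas phase and use that value in the conductor-like model of acetonitrile: eight pairs out of ten stay within 1.7 kcal/mol; the lower member stays the lower in 40 of 49 pairs that can be ranked; for a single reaction energy the median shift, 1.1 kcal/mol, is not above the 1.1 kcal/mol by which a difference changes; the accuracy of the continuum model is not what these counts test.

For this pair the rule is off by 2.0 kcal/mol, a miss outside the 1.7 kcal/mol that covers eight pairs in ten; the 1-cyanoethyl member stays the lower member, in the gas phase and in the conductor-like model of acetonitrile.

How often such an estimate holds was counted on some computed cases of the class; for further cases it may hold less often.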